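Question: how does the ring closure `C[C:5](=[CH:9]\N)/[C:6](N)=[CH:4]\N>>C[C:5]1=[C:6](N)[CH:4](N)[CH:9]1N` run along its path, where does its transition state lie, and how high is its barrier?

Start from the drawn structures. The reactant `C[C:5](=[CH:9]\N)/[C:6](N)=[CH:4]\N` is a chain of four conjugated carbon atoms, C4, C6, C5 and C9. The two ends, C4 and C9, each carry one hydrogen and one amino group. Of the inner atoms, C6 bears an amino group and C5 bears a methyl group. In the product `C[C:5]1=[C:6](N)[CH:4](N)[CH:9]1N` these four carbon atoms make up a four-membered ring. Only C4-C9 forms, and nothing breaks. C6-C4 drops to a single bond, C5-C9 drops to a single bond, and C6-C5 rises to a double bond. The reacting atoms form a ring of four atoms at the transition state.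

What would one expect from the structures alone? The forecaster reasoned that closing an open chain to a small ring should cost energy, since the conjugation of the chain would be given up. The forecaster inferred that the transition state should therefore come late. The forecaster thought that the amino groups on C4 and C9 would donate into the reorganising pi system and soften the barrier, and that the amino group on C6 and the methyl group on C5 would add to this. It reasoned that twisting the chain and compressing it into a ring would still be costly. The forecaster pictured one synchronous motion, so the path should run in one stage with no intermediate.

Now the calculation, with two conventions stated once. On energies: unless something else is named, an energy here is an electronic energy at B3LYP-D3(BJ)/def2-SVP in the gas phase, and a barrier is counted from the minimum at the reactant end of the path. On bonding: by bond order is meant the Wiberg bond order in the IAO basis, by charge the IAO charge.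

Follow the path from the reactant end and watch the distance between the two chain ends. The calculation finds that at 26% of the stretch of the path in which the bonds change the electronic energy at B3LYP-D3(BJ)/def2-SVP in the gas phase is 21.3 kcal/mol above the minimum at the reactant end of the path, with C4-C9 at 2.60 Å (bond order 0.14). The next thing to look at is the top of the profile and the state of the new bond there: at 63% of that stretch the energy is 34.4 kcal/mol, with C4-C9 at 2.22 Å (bond order 0.45). This point is the saddle itself, for the transition state comes at 63% of the stretch of the path in which the bonds change. The climb comes out as a barrier in electronic energy above the minimum at the reactant end of the path at B3LYP-D3(BJ)/def2-SVP in the gas phase that comes to 34.4 kcal/mol. A single-point energy on the same geometries yields a barrier in electronic energy above the minimum at the reactant end of the path at ωB97M-V/def2-TZVP//B3LYP-D3(BJ)/def2-SVP in the gas phase that comes to 36.5 kcal/mol.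

It remains to set the forecast against these results. On the height: the blind forecast of 33.0 kcal/mol for the barrier in electronic energy above the minimum at the reactant end of the path at B3LYP-D3(BJ)/def2-SVP in the gas phase was 1.4 kcal/mol too low, which counts as a hit. The blind forecast that the transition state would be late does not hold: judged by how far the bond changes have come, the transition state is central. As for the form of the profile, the forecast that the path would run in one stage holds: the path runs in one stage.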